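`O=[C:6]=[CH:7]F.C1COC(C[CH:2]=[O:1])O1>>O=[C:6]1[C@@H:7](F)[C@@H:2](CC2OCCO2)[O:1]1`

`C[CH:7]=[C:6]=O.C1COC(C[CH:2]=[O:1])O1>>C[C@@H:7]1[C:6](=O)[O:1][C@@H:2]1CC1OCCO1`

As drawn, from left to right, either reaction is a [2+2] cycloaddition of a ketene with a carbonyl compound to a beta-lactone.

The aldehyde stays the same throughout: the fluoro member and the methyl member both start from `[O:1]=[CH:2]CC1OCCO1`. Its carbonyl carbon is C2 and its carbonyl oxygen is O1. C2 is bonded to a methylene carbon, and that carbon carries a cyclic acetal, a five-membered ring with two oxygens. None of the bonds in that ring changes in the drawing. The partner is a ketene: `O=[C:6]=[CH:7]F` in the fluoro member and `C[CH:7]=[C:6]=O` in the methyl member. In each ketene, the central carbon C6 is double-bonded to C7 on one side and to an oxygen on the other, and C7 carries one hydrogen. In both reactions two bonds form, C7-C2 and C6-O1. C7-C6 drops to a single bond, and C2-O1 drops to a single bond. The oxygen on C6 stays a carbonyl oxygen. One group is changed: the fluoro member has fluorine on C7, and the methyl member has a methyl group on C7. The varied group therefore sits directly on an atom that takes a new bond. Each product is a four-membered lactone. Its ring holds O1, C2, C7 and C6, with the acetal side chain on C2 and the varied group on C7.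

Either member's barrier starts from the separated molecules; both kinds of energy rest on the geometries computed at B3LYP-D3(BJ)/def2-SVP, and the harmonic frequencies are computed there too; gaps of 1.0 kcal/mol or less are left uncalled; the level B3LYP-D3(BJ)/def2-SVP and the gas phase hold for every barrier here; the free energies are for 298.15 K, each molecule taken as an ideal gas at 1 atm; at the saddle point the two molecules move as one: of two molecules' translation and rotation only one molecule's is left, and the free energy counts that loss where the electronic energy does not.

The barriers in electronic energy are 8.6 kcal/mol for the fluoro member and 19.2 kcal/mol for the methyl member; the gap is 10.6 kcal/mol, and the lower barrier is the fluoro member's.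

For the fluoro member the barrier in free energy is 23.2 kcal/mol, for the methyl member it is 33.0 kcal/mol: the two lie 9.8 kcal/mol apart, and the fluoro member has the lower barrier.

The change from electronic energy to free energy moves the fluoro member's barrier by +14.6 kcal/mol and the methyl member's by +13.8 kcal/mol; the methyl member's barrier less the fluoro member's makes a gap of +10.6 kcal/mol before the change and of +9.8 kcal/mol after, a move of 0.8 kcal/mol.

For the 461 pairs counted in this class, which 357 reactions make up, the sizes of the moves have these medians: 14.1 kcal/mol for a barrier, 0.3 kcal/mol for a gap; for eight of ten gaps the move is 0.8 kcal/mol or less; the order that is called in electronic energy, in 338 pairs, stands in free energy in 325, is turned round in none and is too close to call in 13; this pair is one of those counted.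

With a further pair of the class in view, take the gap in electronic energy as the estimate of the gap in free energy, usually to within 0.8 kcal/mol; the barriers themselves move at least twice as far: 14.1 kcal/mol in the median against 0.3 kcal/mol; the 0.8 kcal/mol comes from the spread of the gaps' moves and holds nothing of the error of the harmonic treatment.

Worked on this pair: a move of 0.8 kcal/mol, within the 0.8 kcal/mol that eight of ten keep; the order of the two holds, with the fluoro member the lower in electronic energy as in free energy.

How often such an estimate holds was counted on some computed cases of the class; for further cases it may hold less often.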